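A: Take `c1c(ccc(O)c1)C1c2cc[cH:2][cH:1][c:8]2OCCC=1.F[C:5](F)F>>Oc1ccc(cc1)C1C2=CC=[CH:2][C@@H:1]([C:5](F)(F)F)[C:8]2OCCC=1`. The forecaster thought the trifluoromethyl radical strongly electrophilic, so it should seek a ring position rich in electrons.

B: What is drawn, in plain terms?

A: What happens here is an addition of a small carbon radical to a ring carbon of a six-membered aromatic ring.

A: C1 is the ring carbon next to C8, and C8 bears the ring oxygen. One bond forms, C1-C5, and none breaks. In the product, C8-C1 and C1-C2 are drawn as single bonds.

B: What did the forecaster make of that site?

A: It reasoned that the ether oxygen would raise the electron density at C1. It also argued that the oxygen lone pair would stabilize the developing radical on C8. The forecaster judged the step clearly exothermic since only one sigma bond would form and nothing would break.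

B: And the look of the transition state?

A: The forecaster inferred an early transition state with C5 far from C1. The ring should be only slightly puckered at C1, and the forming bond should lie well beyond its final length.

B: What about the height?

A: The electronic barrier should be small. Joining two molecules into one should cost a great deal in entropy and thermal terms, and the forecaster reasoned that the loose transition state would recover only a little of this. It concluded that the free energy barrier would be almost entirely entropic.

B: Where do the numbers come from?

A: The neural network potential OrbMol v2 supplied both geometries and energies. Here, the measure is gas-phase free energy (low modes treated after Grimme, 298 K, 1 atm), from the isolated molecules.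

B: How far apart are the two reacting carbons?

A: The calculation finds C1-C5 at 1.54 Å at the end of the path and C1-C5 at 2.21 Å at the saddle point. The guess of 2.32 Å for C1-C5 came out 0.11 Å too long.

B: And the two ring bonds at C1?

A: The ring shows C8-C1 at 1.40 Å at the reactant end of the path and C1-C2 at 1.38 Å at the start of the path. Next come C8-C1 at 1.42 Å in the transition structure and C1-C2 at 1.40 Å in the transition structure. Then come C8-C1 at 1.51 Å at the product end and C1-C2 at 1.50 Å in the path's last minimum.

B: What is the energy balance of the step?

A: The step has a -9.4 kcal/mol reaction energy between the separate, relaxed molecules of both sides.

B: And the barrier?

A: The calculation yields a 15.5 kcal/mol barrier. The blind forecast of 10.5 kcal/mol for the barrier was 5.0 kcal/mol too low. The path was traced from one initial conformer. The potential stands in for ωB97M-V in def2-TZVPD. To match DFT on like steps, the energy of the separated reactants was raised by four tenths of a kcal/mol.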